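Two bonds to hydrogen have to change in `FC(F)(F)[C:6]#[N+:2][CH-:8][C:7]1=[C:9]([CH3:4])CCCC1>>FC(F)(F)/[CH:6]=[N:2]/[CH:8]=[C:7]1/CCCC[C:9]1=[CH2:4]`: H4-C6 forms and H4-C4 breaks. As drawn, from left to right, this step is a [1,6] shift of hydrogen from a methyl group, cis to the dipole on the far carbon of the vinyl group, to the nitrile carbon of a C-vinyl nitrile ylide, giving a 2-azatriene. The reactant `[CH3:4][C:9]1=[C:7]([CH-:8][N+:2]#[C:6]C(F)(F)F)CCCC1` carries a six-membered carbocycle whose double bond is C7-C9. C9 bears the methyl carbon C4, which holds H4, and C7 bears C8, a methine carbon with the formal negative charge. C8 is joined by a single bond to N2, which holds the formal positive charge and is triply bonded to C6, and C6 bears the trifluoromethyl group. C4 and C6 are the ends of the six-atom chain C4, C9, C7, C8, N2, C6. In the same step C4-C9 rises to a double bond, C7-C8 rises to a double bond and C9-C7 drops to a single bond. The product `[CH2:4]=[C:9]1CCCC/[C:7]1=[CH:8]/[N:2]=[CH:6]/C(F)(F)F` bears no formal charge: C4 is a methylene end on the ring, and C6, now holding the former H4 beside the trifluoromethyl group, is double-bonded to N2. B3LYP-D3(BJ)/def2-SVP, gas phase, for energies, geometries and harmonic frequencies alike; in this class one molecule passes through the saddle point, and both barriers count from the reactant at its lowest located minimum. To the electronic barrier is added the change in zero-point energy, the energy that a molecule's vibrations keep even at absolute zero. In electronic energy the barrier is 14.8 kcal/mol, with zero-point energy 12.4 kcal/mol: this step's correction comes to -2.4 kcal/mol. 166 of this class's steps give a median correction of -2.2 kcal/mol; their middle four fifths span -2.5 kcal/mol to -2.0 kcal/mol; the step told here lies inside that range. The class's lesson for a further step: electronic barrier less 2.2 kcal/mol for the barrier with zero-point energy; a margin of 0.3 kcal/mol covered at least four in five counted steps. On this step the rule predicts 12.6 kcal/mol, the calculation finds 12.4 kcal/mol, 0.2 kcal/mol away, inside the margin.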